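`C[Si](C)(C)O[C:4](=[CH2:7])[CH2:6][S@@:5](C)=[O:1]`

The bonds to be made and broken, C7-O1 and C6-S5, carry these labels in the reaction as drawn: `C[Si](C)(C)O[C:4](=[CH2:7])[CH2:6][S@@:5](C)=[O:1]>>C[Si](C)(C)O[C:4]([CH2:7][O:1][S:5]C)=[CH2:6]`. The reactant is a sulfoxide on a three-carbon chain. Its sulfur, S5, bears a methyl group and the oxygen O1, and is drawn with a defined configuration. S5 is joined to the methylene carbon C6, C6 to the middle carbon C4, and C4 by a double bond to the terminal methylene carbon C7. C4 also carries a trimethylsilyloxy group, and C6 and C7 bear hydrogens alone. Oxygen O1 bonds to the terminal carbon, where the new bond C7-O1 forms, and at the other end of the chain C6-S5 breaks. Along the chain, C4-C6 rises to a double bond and C7-C4 drops to a single bond. The product is a sulfenate ester: C7 now bears O1, S5 holds on to O1 and its methyl group by single bonds, and C6 is the new methylene end of the double bond at C4.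

The numbers of 32 reactions of our own computing, each, as drawn, a [2,3]-sigmatropic rearrangement of an allylic sulfoxide or selenoxide (the Mislow-Evans type), stand together on a card (a summary in numbers, counted over reactions of one class) of this reaction's class; without exception they start from allyl methyl sulfoxide, an allyl methyl sulfoxide with a group on the middle carbon, an (E) group on the far end carbon or two methyl groups on the far end carbon of the allyl part, or a sulfoxide with an unsubstituted allyl group and a carbon group other than methyl on sulfur; in all they have 6 to 11 non-hydrogen atoms. Energies are electronic energies at ωB97M-V/def2-TZVP//B3LYP-D3(BJ)/def2-SVP in the gas phase; a barrier counts from the minimum at the reactant end of the path. With 25.6 kcal/mol as their median, eight of ten of the card's barriers fall between 23.8 kcal/mol and 28.6 kcal/mol. For a member left out, the estimate by the others' median lies 1.6 kcal/mol from its calculated barrier on the mean; it comes within two kcal/mol for 75% of the members. Without this reaction in the count the card's median, its estimate, is 25.6 kcal/mol. The calculation on this reaction itself puts the barrier at 31.0 kcal/mol. This barrier lies over the upper end of the span in which eight of ten of the card's barriers lie. 5.4 kcal/mol too low: so the estimate came out, a miss larger than the card's mean error of 1.6 kcal/mol. At the saddle point, C7-O1: between 2.02 Å and 2.12 Å in eight of ten of the card's reactions, 2.07 Å by the card's estimate, 2.12 Å in the calculation; C6-S5: between 2.42 Å and 2.54 Å in eight of ten of the card's reactions, 2.48 Å by the card's estimate, 2.54 Å in the calculation.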